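Start with the bonds that have to be made and broken in `C[N-:6][N+:1]#[C:7]C(F)(F)F.CC(C)[C:2]#[CH:9]>>CC(C)[c:2]1[c:7](C(F)(F)F)[n:1][n:6](C)[cH:9]1`. Two bonds form, C7-C2 and N6-C9, and none breaks outright: C7-N1 drops to a double bond, and C2-C9 drops to a double bond. Can you find these in the drawing? Let us walk along the first partner. N6 carries a methyl group and a formal negative charge. N6 is joined to N1, which carries a formal positive charge, and a triple bond ties N1 to C7. C7 bears the trifluoromethyl group. This chain of three atoms is a nitrile imine, and its two ends are N6 and C7.

What about the second partner? It is a terminal alkyne: C2 carries an isopropyl group, C9 carries a hydrogen, and a triple bond joins them.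

Which end meets which? Read the labels in the product. C7 is bonded to C2, so the carbon with the trifluoromethyl group stands next to the carbon with the isopropyl group. N6 is bonded to C9, so the methylated nitrogen stands next to the ring carbon that keeps its hydrogen. Follow the ring round and you pass N6, N1, C7, C2 and C9 and come back to N6: five atoms, a pyrazole as drawn. What has become of the formal charges? Neither N6 nor N1 carries one in the product. N1 has two ring neighbours and no substituent, and N6 has two ring neighbours and keeps its methyl group.

Now the transition state. C7-C2 and N6-C9 form in the same step, and at the saddle point the reacting atoms form a ring of five atoms. So how high is the pass on the way to this ring?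

No structure was relaxed in a solvent: each number there rests on single points at the gas-phase geometries and is set against the gas phase; energies are electronic, at B3LYP-D3(BJ)/def2-SVP, the barrier counted from the complex of the two partners; 0.5 kcal/mol or less counts as about the same. For this saddle point the calculation gives a barrier of 9.9 kcal/mol in the gas phase. Acetonitrile raises the barrier by 0.9 kcal/mol in the conductor-like model and raises it by 1.1 kcal/mol in SMD. Toluene raises the barrier by 0.5 kcal/mol in the conductor-like model and raises it by 0.8 kcal/mol in SMD: the first counts as about the same as in the gas phase. Between the two solvents in the conductor-like model the barrier differs by 0.4 kcal/mol, which counts as about the same. The charges are IAO charges. The labelled atoms are N6, N1 and C7 of the nitrile imine and C2 and C9 of the alkyne; C7-C2 and N6-C9 form at them, and C7-N1 and C2-C9 each drop to a double bond. At the transition state the labelled atoms bear 0.17 e less charge, signs aside, than at the reactant end of the path. Take 100 steps computed alike whose labelled atoms bear over 0.10 e less charge, signs aside, at the transition state: acetonitrile in the conductor-like model lowers the barrier in 31 of them, leaves it about the same in 37 and raises it in 32; this step is among the 32 with the higher barrier; in SMD acetonitrile raises this step's barrier.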